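What exactly is "the barrier" of this step, when one saddle point can apparently be quoted as several different numbers?

Let us begin with the drawing: `C[C@H:3]1[O:8][C:9](=O)[CH2:2][CH:4]=[C:1]1c1cccc([N+](=O)[O-])c1>>C/[CH:3]=[C:1](\c1cccc([N+](=O)[O-])c1)[CH:4]=[CH2:2].O=[C:9]=[O:8]`. The ring has six atoms: C3, O8, C9, C2, C4 and C1. C3 carries a methyl group and is bonded to the ring oxygen O8. C9 is the carbonyl carbon, bonded to O8 and to the methylene carbon C2. C1 carries an aryl ring with a nitro group, and the ring's one double bond joins it to C4. Going across the arrow, C2-C9 and C3-O8 break, C2-C4, C1-C3 and O8-C9 each rise to a double bond, and C4-C1 drops to a single bond.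

As drawn, from left to right, this step is a retro-hetero-Diels-Alder loss of carbon dioxide from a 3,6-dihydro-2-pyranone to a diene.

Before any number, consider what a forecaster reasoned from the structures alone. The forecaster pictured both ring bonds breaking in one asynchronous stroke. It expected the aryl group on C1 to stabilize the forming pi system. For the reaction energy, it reasoned that electronic energy would leave out the entropic gain of releasing a gas. It argued that two sigma bonds would be traded for a new carbon-carbon pi bond and the very strong pi bonds of carbon dioxide. It concluded that the step would run downhill.

Now for the height of the climb. First the convention: energies are given in electronic energy at ωB97M-V/def2-TZVP//B3LYP-D3(BJ)/def2-SVP in the gas phase, unless something else is named, and a barrier is counted from the reactant at its lowest located minimum. The calculation finds a barrier in electronic energy above the reactant at its lowest located minimum at ωB97M-V/def2-TZVP//B3LYP-D3(BJ)/def2-SVP in the gas phase that comes to 42.3 kcal/mol. The blind forecast of 34.0 kcal/mol for the barrier in electronic energy above the reactant at its lowest located minimum at ωB97M-V/def2-TZVP//B3LYP-D3(BJ)/def2-SVP in the gas phase lies 8.3 kcal/mol under the calculated value.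

That is our starting point, the bare electronic energy. Zero-point energy is the vibrational energy that a molecule retains even in its lowest vibrational state. Counting that term, the climb is a barrier in electronic energy with zero-point energy above the reactant at its lowest located minimum at ωB97M-V/def2-TZVP//B3LYP-D3(BJ)/def2-SVP in the gas phase that comes to 39.6 kcal/mol. Next comes a barrier in enthalpy above the reactant at its lowest located minimum at ωB97M-V/def2-TZVP//B3LYP-D3(BJ)/def2-SVP in the gas phase that comes to 39.9 kcal/mol. The harmonic treatment of free energy brings a barrier in free energy (harmonic, 1 M) above the reactant at its lowest located minimum at ωB97M-V/def2-TZVP//B3LYP-D3(BJ)/def2-SVP in the gas phase that comes to 39.8 kcal/mol. Treating the low modes after Grimme leaves a barrier in free energy (low modes after Grimme, 1 M) above the reactant at its lowest located minimum at ωB97M-V/def2-TZVP//B3LYP-D3(BJ)/def2-SVP in the gas phase that comes to 39.5 kcal/mol.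

What happens if we keep the structures and change the method? Keeping the structures of the saddle point and of the minima on both sides as B3LYP-D3(BJ)/def2-SVP gave them, the barrier in electronic energy above the reactant at its lowest located minimum in the gas phase is 37.1 kcal/mol at B3LYP-D3(BJ)/def2-SVP, 36.2 kcal/mol at B3LYP-D3(BJ)/6-31G(d), 39.4 kcal/mol at PBE0-D3(BJ)/def2-TZVP, 44.5 kcal/mol at ωB97X-D/def2-SVP and 42.3 kcal/mol at ωB97M-V/def2-TZVP.

The medium comes last. Going from the gas phase to a conductor-like polarizable continuum model of acetonitrile at B3LYP-D3(BJ)/def2-SVP, in electronic energy, lowers the barrier, counted from the reactant at its lowest located minimum, by 2.0 kcal/mol.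

Finally, where does the step lead? The path ends with a reaction energy in electronic energy between the minima at the two ends of the path at ωB97M-V/def2-TZVP//B3LYP-D3(BJ)/def2-SVP in the gas phase that comes to 1.5 kcal/mol. Beside this stands a reaction energy in electronic energy between the separate, relaxed molecules of the two sides at ωB97M-V/def2-TZVP//B3LYP-D3(BJ)/def2-SVP in the gas phase that comes to 2.8 kcal/mol. The blind forecast of -6.0 kcal/mol for the reaction energy in electronic energy between the separate, relaxed molecules of the two sides at ωB97M-V/def2-TZVP//B3LYP-D3(BJ)/def2-SVP in the gas phase lies 8.8 kcal/mol under the calculated value.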